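Notes to self on `C[CH:7](O)NC[C:9](=O)[OH:4]>>C[C:7]1(O)NC[C:9]1=O.[OH2:4]`. Start with what is drawn. In the reactant `C[CH:7](O)NC[C:9](=O)[OH:4]`, C7 carries four things: a methyl group, a hydroxyl group, the amine nitrogen and H7. The nitrogen is joined through one methylene carbon to C9, the carbon of the carboxylic acid group, and C9 carries a carbonyl oxygen plus the hydroxyl oxygen O4. Counting along the chain, C7, nitrogen, methylene carbon and C9 are consecutive, so joining the two ends gives the four-membered ring drawn in `C[C:7]1(O)NC[C:9]1=O`. In that product C9 is a ketone carbon and C7 keeps its methyl and hydroxyl groups. The other product is water, `[OH2:4]`.

Bookkeeping of the bonds. C7-C9 forms and O4-H7 forms. C7-H7 breaks and C9-O4 breaks. The reacting atoms C7, H7, O4 and C9 make a ring of four atoms at the transition state.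

What would one say from the structures alone? The forecaster reasoned that H7 is not acidic, since its carbon already bears hydroxyl, amino and methyl groups. It reasoned that moving this hydrogen to O4 while C7 bonds to C9 would demand a very distorted arrangement. The forecaster judged that turning an acid into a ketone in a small ring would bring scant compensation, so the barrier should lie above that of ordinary condensations. On sequence, the forecaster expected the hydrogen motion to come first, with C7-H7 changing before C7-C9. The ring was expected to close only after the top. The forecaster concluded that the transition state would be late, and that the path would run in two stages: hydrogen transfer with loss of the carbon-oxygen bond, then carbon-carbon closure.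

Now the path itself. Conventions, once: unless something else is named, an energy here is an electronic energy at B3LYP-D3(BJ)/def2-SVP in the gas phase, and a barrier is counted from the minimum at the reactant end of the path. Also, the bond orders are of Wiberg's kind, in the IAO basis and the charges are IAO charges.

The thing to look at on the way up is where H7 sits between C7 and O4, and how long the acid's bond to O4 has become. In the calculation, 26% into the stretch of the path in which the bonds change, the electronic energy at B3LYP-D3(BJ)/def2-SVP in the gas phase stands at 58.4 kcal/mol above the minimum at the reactant end of the path; C7-C9 is 2.16 Å long (bond order 0.08), O4-H7 is 1.67 Å long (0.04), C7-H7 is 1.09 Å long (0.74), C9-O4 is 1.65 Å long (0.76).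

Where is the top? For the molecule, the transition state comes at 44% of the stretch of the path in which the bonds change. The climb comes out as a barrier in electronic energy above the minimum at the reactant end of the path at B3LYP-D3(BJ)/def2-SVP in the gas phase that comes to 89.0 kcal/mol. A single-point check on the same geometry has a barrier in electronic energy above the minimum at the reactant end of the path at ωB97M-V/def2-TZVP//B3LYP-D3(BJ)/def2-SVP in the gas phase that comes to 90.0 kcal/mol. On the height: the blind forecast of 78.0 kcal/mol for the barrier in electronic energy above the minimum at the reactant end of the path at B3LYP-D3(BJ)/def2-SVP in the gas phase lies 11.0 kcal/mol under the calculated value.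

The blind forecast that the transition state would be late does not hold: judged by how far the bond changes have come, the transition state is central.

Just past the top, the things to check are whether H7 now belongs to O4 and what the carbon-carbon contact looks like. There, 50% into the stretch of the path in which the bonds change, the electronic energy at B3LYP-D3(BJ)/def2-SVP in the gas phase stands at 85.7 kcal/mol above the minimum at the reactant end of the path; C7-C9 is 2.02 Å long (bond order 0.50), O4-H7 is 1.02 Å long (0.65), C7-H7 is 1.74 Å long (0.11), C9-O4 is 1.78 Å long (0.41).

How do the two bonds at O4 behave relative to each other? The computed answer is that along the path C9-O4 and O4-H7 change together. Concerning the hydrogen and the ring closure, the blind forecast that C7-H7 would change before C7-C9 along the path has the numbers leaning in its favour: the bond orders put C7-H7 ahead, though the lead is not wide enough on every measure for a firm call.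

Last question, the number of stages. The forecast that the path would run in two stages does not hold: the path has a single stage.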